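How high is the barrier for the step `C1CCCCC1C[N:8](CCC[CH2:4][Br:3])CC[C@@H]1c2ccsc2CCC1>>[Br-:3].[N+:8]1(CCC[CH2:4]1)(CC[C@@H]1c2c(scc2)CCC1)CC1CCCCC1`? As drawn, the step is a displacement of bromide by an amine of the same chain, which closes a ring.

Consider the structures first. In the reactant, N8 is a tertiary amine nitrogen with three carbon substituents: a cyclohexylmethyl group, a two-carbon link to a bicycle in which a thiophene ring is fused to a six-membered carbocycle, and a chain of three methylene groups that runs on to C4. C4 is itself a methylene carbon, and it bears Br3. The stereocentre of the bicycle is separated from N8 by the two carbons of the link. Two bonds change: C4-N8 forms and Br3-C4 breaks. The products are bromide and a cation that holds a new five-membered ring. In this cation, N8 bears a formal positive charge and four bonds to carbon.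

What are the two distances at the saddle point, set beside the bonds on either side of it? The computation yields a Br3-C4 distance of 1.95 Å at the path's start. Next comes 2.01 Å for C4-N8 and 2.49 Å for Br3-C4 in the transition structure. Beside these stands a C4-N8 distance of 1.53 Å at the product end.

Throughout, the bond orders are of Wiberg's kind, by GFN2-xTB. What bond orders go with the two distances at the saddle point? The computed values are C4-N8 with a bond order of 0.34 at the saddle and Br3-C4 with a bond order of 0.55.

The question of energy remains. The source of the energies and coordinates is OrbMol v2, which is a neural network potential. For all that comes below, the zero is the reactant-side minimum, with gas-phase electronic energy, save where noted. How high, then, is the step? The climb comes out as a 23.7 kcal/mol barrier. For the balance of the whole step, the computation returns a reaction energy that comes to 11.4 kcal/mol between the two end minima, the products lying together as an ion pair. The path was followed from a single starting conformer. The potential imitates ωB97M-V with def2-TZVPD. The reaction energy is uphill only because nothing solvates the ions in the gas phase: in a polar solvent such a ring closure runs downhill, to the ammonium salt.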